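`c1ccc([C:6]#[N+:1][CH2-:4])cc1.COC(=O)OC[C:5]#[CH:2]>>COC(=O)OC[C:5]1=[CH:2][C:6](c2ccccc2)=[N:1][CH2:4]1`

`[CH:6]#[N+:1][CH2-:4].COC(=O)OC[C:5]#[CH:2]>>COC(=O)OC[C:5]1=[CH:2][CH:6]=[N:1][CH2:4]1`

Taken from left to right as drawn, each of the two reactions is a 1,3-dipolar cycloaddition of a nitrile ylide to an alkyne.

The single change between the two structures stands on C6: the phenyl member has a phenyl ring there, the hydrogen member a hydrogen atom. The left-hand side of each reaction holds two separate molecules. One is the nitrile ylide, a chain of C6, N1 and C4, with C6 triply bonded to the nitrogen, a positive formal charge on N1 and a negative formal charge on the methylene end C4. The other, the same molecule in both members, is the alkyne with its C2-C5 triple bond: C2 bears a hydrogen atom, and C5 bears a methylene group carrying a methyl carbonate group. The right-hand side of each reaction is one neutral molecule with a ring of five atoms: C5, C2, C6, N1 and C4. Two bonds form, C6-C2 and C4-C5. No connection between two atoms is gone as drawn. What is gone is one bond of each triple bond: C2-C5 is drawn double on the right-hand side, and C6 is doubly bonded to the nitrogen there. The two formal charges are gone as well. C6 is one of the atoms whose bonds change, and in each member the varied group sits directly on it, on both sides: at the end of the ylide chain on the left, and on the ring carbon between C2 and N1 on the right.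

One definition serves both members: right-hand side less left-hand side, taken between the separate, relaxed molecules of the two sides; two reaction energies within 1.0 kcal/mol of each other are too close to call; otherwise the more negative one is named as the lower; only the kind of energy changes; level and medium stay B3LYP-D3(BJ)/def2-SVP and the gas phase; structures are not part of the comparison: reactants and products are those of B3LYP-D3(BJ)/def2-SVP, and so are the harmonic frequencies; in the zero-point-corrected energy each molecule's electronic energy is raised by the zero-point energy of its harmonic vibrations. The phenyl member has a reaction energy of -96.7 kcal/mol in electronic energy, the hydrogen member one of -95.7 kcal/mol; the two differ by 1.0 kcal/mol: too close to call. In the zero-point-corrected energy, -91.0 kcal/mol is computed as the reaction energy of the phenyl member, -89.2 kcal/mol as that of the hydrogen member; the phenyl member's reaction energy is the lower of the two, by 1.8 kcal/mol. The difference, the hydrogen member's reaction energy less the phenyl member's, is itself a reaction energy: that of a formal exchange, the hydrogen member's reaction run forwards and the phenyl member's run backwards. On going from electronic energy to the zero-point-corrected energy the reaction energy of the phenyl member shifts by +5.7 kcal/mol, the one of the hydrogen member by +6.5 kcal/mol; the difference reads +1.0 kcal/mol in electronic energy and +1.8 kcal/mol in the zero-point-corrected energy and so changes by 0.8 kcal/mol. From 305 reactions of this class 330 pairs were formed and counted: the median shift of a reaction energy is 5.7 kcal/mol in size, the median change of a difference 0.1 kcal/mol; eight in ten differences change by 0.5 kcal/mol or less; a lower member can be named in electronic energy in 193 pairs: in the zero-point-corrected energy the same member is lower in 187, the other in none, and the call is too close in 6; this pair is one of the pairs counted for the class. Looking ahead to the next pair of this class, the difference in electronic energy serves as the estimate in the zero-point-corrected energy, to within 0.5 kcal/mol eight times out of ten; the ranking is kept in 187 of 193 ranked pairs; one reaction energy alone shifts by 5.7 kcal/mol in the median, at least double the 0.1 kcal/mol of a difference; agreement between the two settings is counted; the accuracy of the harmonic treatment is a separate matter. For this pair the rule is off by 0.8 kcal/mol, a miss outside the 0.5 kcal/mol that covers eight pairs in ten; the call is too close in electronic energy; in the zero-point-corrected energy the lower reaction energy belongs to the phenyl member.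

How often such an estimate holds was counted on some computed cases of the class; for further cases it may hold less often.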